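Which groups sit on or next to the reacting atoms of `O/[CH:1]=[C:5](/O)[C:3](=[O:4])[NH:7]O>>O[CH:1]([C:5](O)=[C:3]=[O:4])[NH:7]O`? As drawn, C1 carries one hydrogen and a hydroxyl group and is joined by a double bond to C5. C5 carries a second hydroxyl group and is joined by a single bond to C3. C3 is a carbonyl carbon with O4 as its oxygen, and its other neighbour is N7, which carries one hydrogen and a hydroxyl group. The reactant is thus an enediol attached to the carbonyl carbon of an amide whose nitrogen bears a hydroxyl group.

A class means here the same pattern of bonds that form, break or change their order, between the same elements; its members are steps of two public data sets, computed anew.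

Which bonds change between these atoms? The three carbons C1, C5 and C3 form a chain, and N7 passes from one end of this chain to the other. The N7-C3 bond breaks, and the N7-C1 bond forms in the same step. C5-C1 drops to a single bond, and C3-C5 rises to a double bond. O4 stays on C3, drawn with a double bond on both sides of the reaction. No hydrogen changes its atom, and neither structure carries a formal charge.

What shape do the reacting atoms take on the way? At the saddle point, four of the five labelled atoms, N7, C1, C5 and C3, form a ring, and the C3-O4 bond lies outside it.

What is new in the product? `[O:4]=[C:3]=[C:5](O)[CH:1](O)[NH:7]O` is a ketene: C3 now has just two neighbours, C5 and O4, with a double bond to each. C1 has become a saturated carbon that bears hydrogen, its hydroxyl group and the nitrogen with its own hydroxyl group, next to the hydroxyl-bearing C5.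

Electronic energies in the gas phase, barriers from the minimum at the reactant end of the path; both levels on geometries from B3LYP-D3(BJ)/def2-SVP. Between B3LYP/def2-SVP and B3LYP-D3(BJ)/def2-SVP this step's barrier moves by -0.1 kcal/mol: from 53.0 kcal/mol to 52.9 kcal/mol. That move has a median of -0.4 kcal/mol in its class (181 steps computed alike) and runs from -1.1 kcal/mol to +0.1 kcal/mol in eight of ten: this step lies inside that span. The class's median move, -0.4 kcal/mol, is small: what counts on a next step of this class computed alike is the allowance: the barrier at B3LYP/def2-SVP with the median added came within 0.7 kcal/mol of the barrier at B3LYP-D3(BJ)/def2-SVP in eight of ten or more of these steps. On this step itself 53.0 kcal/mol with the median added gives 52.6 kcal/mol, 0.3 kcal/mol from the 52.9 kcal/mol at B3LYP-D3(BJ)/def2-SVP: within that allowance; without the median added the miss is 0.1 kcal/mol; this step is one of the 181 steps counted.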